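`C[C@H:4]1[CH:1]=[C:7](c2ccncc2)[CH2:2][S:9]1(=O)=O`

Take the molecule on the left of the arrow: a ring with five members, one of which is a sulfur bearing two oxygens. Read round it from S9. S9 is bonded to C4, which carries a methyl group, and to C2, a plain methylene. C2 is joined to C7, which carries a pyridine ring, and C7 is double-bonded to C1, the ring carbon next to C4. So the methyl group stands on a carbon bonded to S9, while the pyridine ring stands on C7, which has no bond to S9.

Now the whole step as drawn, so that you can check those positions: `C[C@H:4]1[CH:1]=[C:7](c2ccncc2)[CH2:2][S:9]1(=O)=O>>C/[CH:4]=[CH:1]/[C:7](c1ccncc1)=[CH2:2].O=[S:9]=O`. As drawn, from left to right, this step is a cheletropic loss of sulfur dioxide from a 3-sulfolene to a diene.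

What has to happen in the bonds? C4-S9 and C2-S9 break, and S9 leaves with both its oxygens. C4-C1 rises to a double bond, C7-C2 rises to a double bond, and C1-C7 drops to a single bond. On the right you find the chain C4, C1, C7, C2 with two double bonds, and the pyridine ring still on C7.

What would you expect from the structures alone? One would expect the two carbon-sulfur bonds to part at a single transition state, with no intermediate on the path. The forecaster reasoned that the path would run in one stage.

And how high should the barrier be? The forecaster argued that two strong carbon-sulfur bonds would have to loosen before the new pi bonds paid anything back. It expected that to cost a good deal of energy. It reasoned that conjugation with the pyridine ring on C7 and the methyl group on C4 should take something off the barrier.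

Which bond should go at which moment? The forecaster reasoned that C4-S9 would be the weaker bond because C4 bears the methyl group. It expected C4 to support radical or cationic character better than C2 would. It thought the pyridine ring on C7 would help C2 little. C4-S9 should therefore stretch earlier and further, with C2-S9 lagging.

Where on the path should the transition state sit? The forecaster expected a central transition state, roughly midway along the path. It expected both carbon-sulfur bonds to be elongated there.

Now to the calculation. What follows is electronic energy at B3LYP-D3(BJ)/def2-SVP in the gas phase wherever nothing else is named, with each barrier counted from the minimum at the reactant end of the path. Bond orders are Wiberg bond orders in the IAO basis.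

Your gauge along the path is the pair of bonds from S9 to C4 and to C2. Where do they stand on the way up? At 25% of the stretch of the path in which the bonds change the electronic energy at B3LYP-D3(BJ)/def2-SVP in the gas phase is 12.5 kcal/mol above the minimum at the reactant end of the path, with C4-S9 at 2.06 Å (bond order 0.58), C2-S9 at 1.89 Å (0.69).

How many stages does the whole path have? The blind forecast that the path would run in one stage holds: the path runs in one stage.

So where does that one crest lie? The transition state comes at 55% of the stretch of the path in which the bonds change. The blind forecast that the transition state would be central holds: judged by how far the bond changes have come, the transition state is central.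

What does it cost to get there? The calculation finds a barrier in electronic energy above the minimum at the reactant end of the path at B3LYP-D3(BJ)/def2-SVP in the gas phase that comes to 19.9 kcal/mol. Beside it stands a barrier in electronic energy above the minimum at the reactant end of the path at ωB97M-V/def2-TZVP//B3LYP-D3(BJ)/def2-SVP in the gas phase that comes to 32.5 kcal/mol. The blind forecast of 31.0 kcal/mol for the barrier in electronic energy above the minimum at the reactant end of the path at B3LYP-D3(BJ)/def2-SVP in the gas phase came out 11.1 kcal/mol too high.

Do the two carbon-sulfur bonds change together or one after the other? C4-S9 is half changed at 48% of the stretch of the path in which the bonds change, and C2-S9 is half changed at 59% of that stretch. The blind forecast that C4-S9 would change before C2-S9 along the path has the numbers leaning for it: they put C4-S9 ahead, though not by enough on every measure for a firm call.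

Take the same two bonds once more, beyond the transition state. At 99% of the stretch of the path in which the bonds change the electronic energy at B3LYP-D3(BJ)/def2-SVP in the gas phase is 9.7 kcal/mol above the minimum at the reactant end of the path, with C4-S9 at 2.89 Å (bond order 0.04), C2-S9 at 2.77 Å (0.08). The point at 99% of that stretch is not the path's end: its energy stands 7.0 kcal/mol above the minimum at the product end of the path. The path closes on a 2.7 kcal/mol reaction energy in electronic energy between the minima at the two ends of the path at B3LYP-D3(BJ)/def2-SVP in the gas phase. On the same geometries the more reliable ωB97M-V/def2-TZVP gives this step a reaction energy of +14.2 kcal/mol.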